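Student: If a paper quotes a barrier for this hydrogen shift, how far does that number depend on the level it was computed at?

Tutor: Let us begin with the molecule itself, `Cc1[n:6][cH:1][nH:3][cH:8]1`. It is a five-membered ring holding two nitrogen atoms, N3 and N6, with the carbon C1 between them. N3 already carries a hydrogen of its own. Its other ring neighbour is C8, which carries H8, and the ring carbon next to C8 bears a methyl group and is joined to N6.

In the step, H8 moves from C8 to the neighbouring N3, giving `CC1=[C-:8][NH2+:3][CH:1]=[N:6]1`. C8-H8 breaks and N3-H8 forms. As drawn, N3 then holds two hydrogens and a positive formal charge, while C8 is left with no hydrogen and a negative formal charge. At the saddle point the atoms C8, H8 and N3 make up a three-membered ring. C1 and N6 lie outside that ring.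

The saddle point and the minima on both sides of it were optimised at B3LYP-D3(BJ)/def2-SVP, and every other level is a single point on those geometries. Two questions are open. What does going to each of the other levels do to the barrier? And how high is the barrier at each of them?

A convention is needed before any energy: what follows is electronic energy at B3LYP-D3(BJ)/def2-SVP in the gas phase wherever nothing else is named, with each barrier counted from the minimum at the reactant end of the path.

Take the shifts to start with, keeping the basis set and leaving off the dispersion term: in electronic energy in the gas phase, the change from B3LYP-D3(BJ)/def2-SVP to B3LYP/def2-SVP//B3LYP-D3(BJ)/def2-SVP moves the barrier, counted from the minimum at the reactant end of the path, by 0.3 kcal/mol, which counts as about the same.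

Next comes the level that differs in both name and basis set: in electronic energy in the gas phase, the change from B3LYP-D3(BJ)/def2-SVP to M06-2X/def2-TZVP//B3LYP-D3(BJ)/def2-SVP lowers the barrier, counted from the minimum at the reactant end of the path, by 2.4 kcal/mol.

Now the barriers themselves, in that order of levels. For the transfer of H8, the barrier in electronic energy above the minimum at the reactant end of the path in the gas phase, always with the saddle point and the minima on both sides as optimised at B3LYP-D3(BJ)/def2-SVP, comes to 95.9 kcal/mol at B3LYP-D3(BJ)/def2-SVP, 96.3 kcal/mol at B3LYP/def2-SVP and 93.5 kcal/mol at M06-2X/def2-TZVP.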